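The forecaster could see two drawn molecules, the products and the bonds that change. It could see no geometry, no energy, no bond order. The reaction is `N=[C:5]=[CH2:6].[CH3:4][CH2:9][OH:8]>>[CH2:4]=[CH2:9].[H]/N=[C:5](\[OH:8])[CH3:6]`. To name the two sides, partner A is `[CH3:4][CH2:9][OH:8]`, which bears C4, H4, O8 and C9, and partner B is `[CH2:6]=[C:5]=N`, which bears C5 and C6.

What do the structures alone demand? The hydroxyl oxygen O8 leaves C9 and goes to C5, the middle carbon of the cumulated chain. A hydrogen of the methyl group, H4, leaves C4 and goes to the terminal carbon C6. Two bonds form and two bonds break. What remains of the alcohol is `[CH2:4]=[CH2:9]`, and the other product is `[H]/N=[C:5](/[CH3:6])[OH:8]`. The atoms C5, O8, C9, C4, H4 and C6 close a ring of six atoms at the transition state.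

How high would the barrier be? The forecaster reasoned that C5 would be the natural place for the oxygen to attack and that C6 would be the end that takes the hydrogen. It expected the cost to come from breaking a strong bond between carbon and hydrogen on the methyl group and a single bond between carbon and oxygen in the same motion. The forecaster thought that bending the linear chain of three atoms would cost further energy. It expected some energy to be released overall, but it judged that this gain would do little for the barrier.

What would the transition state look like? The forecaster pictured the oxygen as still outside bonding distance of C5. The hydrogen was expected to sit roughly midway between C4 and C6. The forecaster reasoned that both new bonds would be partly made and that, with the energy it expected to be released, the transition state should be central.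

Now the calculation, beginning with the geometry of the new bond to oxygen. The optimised saddle point has C5-O8 at 1.49 Å at the transition state, against C5-O8 at 1.37 Å at the product end of the path. The blind forecast of 1.90 Å for C5-O8 at the transition state came out 0.41 Å too long.

Where is the hydrogen? In the same structure one finds C6-H4 at 1.91 Å and H4-C4 at 1.17 Å. For comparison, the alcohol starts with H4-C4 at 1.10 Å at the reactant end of the path. On the new bond to C6: the blind forecast of 1.45 Å for C6-H4 at the transition state came out 0.46 Å too short.

What of the bond that releases the oxygen? The saddle point shows O8-C9 at 1.88 Å, where the starting value is O8-C9 at 1.42 Å at the reactant end of the path.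

How far has each bond come? A word on the measures is needed here: the charges are IAO charges and the bond orders are of Wiberg's kind, in the IAO basis, at B3LYP-D3(BJ)/def2-SVP. For the oxygen, C5-O8 has made 77% of its change in bond order at the transition state, and O8-C9 has made 53% of its change in bond order. For the hydrogen, C6-H4 has made 17% of its change in bond order, and H4-C4 has made 22% of its change in bond order. Along the whole way, along the path O8-C9 lags behind C5-O8, and along the path H4-C4 lags behind O8-C9. As to the two bonds of the hydrogen, along the path H4-C4 and C6-H4 change together. The calculation also assigns a synchronicity of 0.64 at the transition state, and the path runs in one stage.

Does charge move between the molecules? At the saddle point partner A has given up 0.27 e of charge at the transition state. The oxygen carries -0.54 e on O8 at the reactant end of the path and -0.39 e on O8 at the transition state.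

Where on the path does the saddle point lie? On average the four forming and breaking bonds stand at 42% of their change in bond order. The blind forecast that the transition state would be central holds: the transition state is central.

What does it cost to get there? The convention comes before the energies: barriers are counted from the separated molecules; unless something else is named they are given in electronic energy, in the gas phase, at ωB97M-V/def2-TZVP//B3LYP-D3(BJ)/def2-SVP. Each molecule must be deformed, and the electronic distortion energy of partner A at B3LYP-D3(BJ)/def2-SVP in the gas phase, 42.3 kcal/mol, is smaller than that of partner B, 48.7 kcal/mol. Against these costs stands an electronic interaction energy of -41.9 kcal/mol between the two distorted partners at the transition state at B3LYP-D3(BJ)/def2-SVP in the gas phase. Across the whole step the computed balance is a -17.6 kcal/mol reaction energy in electronic energy between the separate, relaxed molecules of the two sides at ωB97M-V/def2-TZVP//B3LYP-D3(BJ)/def2-SVP in the gas phase.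

How high, finally, is the barrier? One functional yields a barrier in electronic energy above the separated molecules at M06-2X/def2-TZVP//B3LYP-D3(BJ)/def2-SVP in the gas phase that comes to 57.1 kcal/mol. The reference treatment arrives at a barrier in electronic energy above the separated molecules at ωB97M-V/def2-TZVP//B3LYP-D3(BJ)/def2-SVP in the gas phase that comes to 55.8 kcal/mol. The blind forecast of 50.0 kcal/mol for the barrier in electronic energy above the separated molecules at ωB97M-V/def2-TZVP//B3LYP-D3(BJ)/def2-SVP in the gas phase came out 5.8 kcal/mol too low.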